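What sits on the reacting atoms? In `[F:6][C:2][F:7]`, the carbon C2 has just two bonds, to the fluorine atoms F6 and F7. In `CC[C:5]#[C:9]COC`, the reacting atoms are C5 and C9, the two ends of a carbon-carbon triple bond. An ethyl group stands on C5. A methoxymethyl group stands on C9, with its ether oxygen one carbon away from that end of the triple bond.

What does the step make of these two molecules? The whole change is drawn as `[F:6][C:2][F:7].CC[C:5]#[C:9]COC>>CC[C:5]1=[C:9](COC)[C@@:2]1([F:6])[F:7]`.

The step drawn here, read from left to right, is an addition of a singlet carbene to an alkyne (a cyclopropene forms).

Which bonds are new on the product side? C2-C5 forms and C2-C9 forms. Both new bonds start from C2, and that one carbon bridges C5 and C9.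

Which bonds are gone? No bond breaks as drawn. C5-C9 stands as a triple bond on the left and as a double bond on the right, which takes one of its bonds away and leaves the two carbons joined.

What is the product? `CC[C:5]1=[C:9](COC)[C@@:2]1([F:6])[F:7]` is a single molecule with a ring of three carbon atoms, C2, C5 and C9. The ring's double bond is C5-C9, and C2 is its saturated corner, the one ring atom with fluorine on it.

Everything here is at B3LYP-D3(BJ)/def2-SVP in the gas phase, the geometries and harmonic frequencies too; a reaction energy here is the product side's energy less the reactant side's, taken between the separate, relaxed molecules of the two sides; throughout this class two molecules become one; free energies are for ideal gases at 298.15 K, each species at 1 atm. The electronic reaction energy of this step, -58.5 kcal/mol, becomes -42.5 kcal/mol in free energy: the correction amounts to +16.0 kcal/mol. +13.4 kcal/mol is the entropy term by itself: two freely moving molecules have become one, which trades translation and rotation for vibration; zero-point energy and thermal enthalpy make up the other +2.6 kcal/mol of the correction.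

Over all 22,021 computed steps in which two molecules become one, whatever their class, none larger than 28 non-hydrogen atoms, the median correction is +18.1 kcal/mol, four in five from +16.1 kcal/mol to +19.7 kcal/mol; where no class is known, add 18.1 kcal/mol to the electronic reaction energy and keep a margin of 2.0 kcal/mol. That margin comes from the classes counted, most of them cycloadditions, and does not hold for every class: many steps that join two molecules add only about 15 kcal/mol. In this class by itself 239 steps are counted: a median correction of +16.0 kcal/mol, with four in five from +15.2 kcal/mol to +16.9 kcal/mol; this step's own correction lies inside that range. On a further step of the class the estimate of the reaction energy in free energy is its electronic reaction energy plus 16.0 kcal/mol, give or take 0.9 kcal/mol, as far as that range reaches from the median; both margins are on the correction between the two kinds of energy, neither on the level's own error.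

On this step the coarser rule gives -40.4 kcal/mol against -42.5 kcal/mol computed: 2.1 kcal/mol apart, outside the coarser rule's margin of 2.0 kcal/mol. With the class's median, -58.5 kcal/mol plus 16.0 kcal/mol, the estimate for this step, -42.5 kcal/mol, meets the computed value to the tenth; on this step the class's rule is the closer of the two. On the same geometries the more reliable ωB97M-V/def2-TZVP gives this step an electronic reaction energy of -52.3 kcal/mol.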